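A forecaster looking at this step could see the structures and the bonds that change, along with the level and the medium; it could see no number from the calculation. The step as drawn is `CC(C)(C(F)(F)F)[c:8]1[n:1][s:6][c:3](=O)[o:7]1>>CC(C)(C(F)(F)F)[C:8]#[N+:1][S-:6].O=[C:3]=[O:7]`. As drawn, from left to right, this step is a loss of carbon dioxide from a 1,3,4-oxathiazol-2-one to a nitrile sulfide. The ring has five atoms: C8, N1, S6, C3 and O7. C8 carries a quaternary carbon bearing two methyl groups and a trifluoromethyl group, and C3 carries the carbonyl oxygen. Two ring bonds break, C8-O7 and S6-C3. C3 leaves with O7 and the carbonyl oxygen as carbon dioxide, while C8, N1 and S6 stay joined as a chain, drawn with a triple bond between C8 and N1 and with formal charges on N1 and S6.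

The forecaster pictured both bonds going in one pass. It reasoned that S6-C3 was long, weak and polarizable, so that this bond should lengthen readily. The forecaster thought that C8-O7 was a short bond partly delocalized within the ring. It expected that bond to stretch too, though by less relative to its starting length. In absolute terms the S6-C3 distance should be the greater of the two at the transition state. The forecaster reasoned that new pi systems would develop in both fragments as the ring opened, and that this should keep the barrier from being severe. The forecaster judged that the group on C8 would affect the barrier only slightly. A central transition state would be the outcome, with both ring bonds roughly midway in breaking.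

Now the optimised structures. For the carbon-oxygen bond the calculation has C8-O7 at 1.36 Å at the reactant end of the path and C8-O7 at 2.05 Å at the transition state. The forecast of 1.95 Å for C8-O7 proved 0.10 Å too short, which counts as a hit. The sulfur-carbon bond comes out with S6-C3 at 1.79 Å at the reactant end of the path and S6-C3 at 2.19 Å at the transition state. The forecast of 2.35 Å for S6-C3 proved 0.16 Å too long. The guess that C8-O7 would stretch by less than S6-C3, relative to its starting length, does not hold: it stretches by more.

What does the step cost? Here the level is ωB97M-V/def2-TZVP//B3LYP-D3(BJ)/def2-SVP in the gas phase, energies are told in electronic energy with zero-point energy and a barrier is measured from the reactant at its lowest located minimum, save where something else is named. Going all the way across to carbon dioxide and the nitrile sulfide comes to a 20.2 kcal/mol reaction energy at ωB97M-V/def2-TZVP//B3LYP-D3(BJ)/def2-SVP in the gas phase, in electronic energy with zero-point energy, between the separate, relaxed molecules of the two sides. The top of the climb is the number to look at next, and a practical reader will want it from several methods. Level after level on the same structures (the saddle point and the minima on both sides, from B3LYP-D3(BJ)/def2-SVP), the barrier in electronic energy with zero-point energy above the reactant at its lowest located minimum in the gas phase reads 32.7 kcal/mol at B3LYP-D3(BJ)/def2-SVP, 32.9 kcal/mol at B3LYP-D3(BJ)/6-31G(d), 38.1 kcal/mol at M06-2X/def2-TZVP, 36.2 kcal/mol at ωB97X-D/6-311+G(d,p) and 39.1 kcal/mol at ωB97M-V/def2-TZVP. The blind forecast of 33.0 kcal/mol for the barrier in electronic energy with zero-point energy above the reactant at its lowest located minimum at ωB97M-V/def2-TZVP//B3LYP-D3(BJ)/def2-SVP in the gas phase proved 6.1 kcal/mol too low. The surrounding medium is a further check on the same saddle point. The barrier, counted from the reactant at its lowest located minimum, moves by 0.8 kcal/mol on the way from the gas phase into the SMD (solvation model based on density) continuum model of acetonitrile, at B3LYP-D3(BJ)/def2-SVP, in electronic energy: the two values count as about the same. The barrier, counted from the reactant at its lowest located minimum, moves by 0.4 kcal/mol on the way from the gas phase into the SMD (solvation model based on density) continuum model of toluene, at B3LYP-D3(BJ)/def2-SVP, in electronic energy: the two values count as about the same.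

Turning to the electrons, the bond orders are of Wiberg's kind, in the IAO basis and the charges are IAO charges, at B3LYP-D3(BJ)/def2-SVP. The bond order of C8-O7 at the transition state, 0.27, is smaller than that of S6-C3, 0.53. Beside these stand a bond order of 2.31 for C8-N1 at the transition state and a bond order of 1.53 for C3-O7. The atoms of the departing carbon dioxide unit are worth a look. For C3 the calculation has 0.36 e on C3 at the reactant end of the path and then 0.51 e on C3 at the transition state. O7 shows -0.30 e on O7 at the reactant end of the path and then -0.44 e on O7 at the transition state. On the other fragment, S6 shows 0.35 e on S6 at the reactant end of the path and then 0.10 e on S6 at the transition state.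

How far have the two breaking bonds come at the saddle point? C8-O7 has made 75% of its change in bond order, and S6-C3 has made 49% of its change in bond order. The two breaking bonds have made 62% of their change in bond order on average. Along the path S6-C3 lags behind C8-O7, and the two breaks line up with a synchronicity of 0.80 at the transition state. Along the path the bonds change in one stage. As for the overall look of the saddle point: the blind forecast that the transition state would be central does not hold: this is a late transition state.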